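In `C/[C:2](=[C:11](/C)[CH2:5]O)[NH2:7]>>[H]/[N:7]=[C:2](C)/[C:11](C)=[CH:5]/O.[H][H]` the bond H7-H5 forms, while C5-H5 and N7-H7 break. In `N#[C:10][CH2:1][CH:4](O)[NH2:13]>>O[CH:4]=[CH2:1].N#[C:10][NH2:13]` the bond N13-C10 forms, while C1-C10 and C4-N13 break. These are the first reaction and the second reaction, in the order drawn.

The reactant `C/[C:2](=[C:11](/C)[CH2:5]O)[NH2:7]` is built on a carbon-carbon double bond between C2 and C11. C2 carries a methyl group and the amino group of N7, and H7 is one of the hydrogens on that nitrogen. C11 carries a methyl group and C5, a methylene carbon that bears the hydroxyl group, and H5 is one of the hydrogens on C5. H7, N7, C2, C11, C5 and H5 are the reacting atoms: they form a ring of six atoms at the transition state, and H7-H5 closes it. The heavy atoms of that ring change their bonding too: C2-N7 rises to a double bond, C2-C11 drops to a single bond, and C5-C11 rises to a double bond. At the end the drawing holds `[H]/[N:7]=[C:2](C)/[C:11](C)=[CH:5]/O`, where N7 keeps one hydrogen, the hydroxyl group stays on C5 and each methyl group stays on its carbon. New in that structure are the carbon-nitrogen double bond at C2 and the carbon-carbon double bond between C11 and C5. H7 and H5 leave bonded to each other, as `[H][H]`.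

The reactant `N#[C:10][CH2:1][CH:4](O)[NH2:13]` has a cyano group at one end of its chain. C10 is the cyano carbon, C1 is the methylene carbon joined to it, and C4 is the next carbon along. C4 bears the hydroxyl group, the amino group of N13 and one hydrogen. The hydrogens on C1, C4, N13 and the hydroxyl oxygen all stay where they are drawn, and the changes lie among the heavy atoms. N13 moves from C4 to C10: C4-N13 breaks and N13-C10 forms. C1-C10 breaks in the same step, and the cyano group parts from C1. C4, C1, C10 and N13 are the reacting atoms: they form a ring of four atoms at the transition state, and N13-C10 closes it. C4-C1 rises to a double bond. At the end stand `O[CH:4]=[CH2:1]`, with the hydroxyl group still on C4, and `N#[C:10][NH2:13]`, where the amino group of N13 sits on the cyano carbon C10.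

The two drawings have features in common. In each, one bond forms and two bonds break, and the new bond joins two atoms that have each lost a bond to a neighbour in the ring of reacting atoms. In each, a hydroxyl group starts on a saturated carbon and ends on a carbon of a carbon-carbon double bond. Each reactant also holds the nitrogen of an amino group. The drawings part in other respects. The new bond joins two hydrogens in the first reaction and a nitrogen to a carbon in the second reaction. The amino nitrogen stays on its carbon and gains a double bond to it in the first reaction, and it changes carbon in the second reaction. The reactant of the first reaction carries a carbon-carbon double bond and two methyl groups, and the reactant of the second reaction carries a cyano group, whose triple bond is still there at the end. The ring of reacting atoms has six members in the first reaction and four in the second reaction.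

Set beside each other, in the first reaction a hydrogen is among the atoms whose bonds form or break, in the second reaction none is; both start from one molecule and end as more than one; the two are paired because their electronic barriers lie within 5.0 kcal/mol, their heavy atoms within three, they share no molecule and are not of one class. The reactant with the methyl groups carries its bonds to hydrogen on those groups, on C5, on N7 and on the hydroxyl oxygen. The reactant with the cyano group carries its bonds to hydrogen on C1, on C4, on N13 and on the hydroxyl oxygen.

The level is ωB97M-V/def2-TZVP on geometries from B3LYP-D3(BJ)/def2-SVP in the gas phase throughout; each barrier is counted from the minimum at the reactant end of the path. A frequency calculation at B3LYP-D3(BJ)/def2-SVP gives the zero-point and thermal terms; the temperature is 298.15 K. For the first reaction, in kcal/mol: 81.7 in electronic energy, 75.6 with zero-point energy, 75.1 as an enthalpy, 76.2 as a free energy (harmonic, 1 atm), 76.2 as a free energy (low modes after Grimme, 1 M). The second reaction's barrier in kcal/mol: electronic energy 79.5; with zero-point energy 77.3; enthalpy 77.0; free energy (harmonic, 1 atm) 77.6; free energy (low modes after Grimme, 1 M) 77.7. A move of the standard state from 1 atm to 1 M changes neither free-energy barrier: one species goes in and one saddle point comes out in each reaction. The low modes' treatment after Grimme moves the first reaction's barrier by 0.0 and the second's by +0.1 kcal/mol in the last step, apart from the standard state.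

The first reaction's barrier is the higher by 2.2 kcal/mol in electronic energy and the lower by 1.5 kcal/mol in free energy (low modes after Grimme, 1 M): the two have changed places. Zero-point energy changes the first reaction's barrier less the second's by -3.9, the step to enthalpy by -0.2, the step to free energy by +0.5 and the last step by -0.1 kcal/mol; a plus raises the first reaction's barrier against the second's. Of the four steps zero-point energy moves the gap most; among pairs of this kind (a hydrogen at the changing bonds in one reaction alone; both from one molecule to more than one) chosen as this one is, computed alike, in which one step leads at all, it is that step in 81 of every 100. With zero-point energy the first reaction's barrier changes by -6.1 and the second reaction's by -2.2 kcal/mol: the lower step is the first reaction's.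

C5-H5 is a bond that breaks, and it sits on the carbon bearing the hydroxyl group, next to C11. The drawings show eleven bonds to hydrogen at the start of the first reaction and six at the start of the second. Above 2,500 cm-1 the first reaction has eleven modes in the reactant and nine at the saddle point, the second six and six; in both the first count equals the number of bonds to hydrogen atoms; the first reaction has two such modes fewer at its saddle point and two bonds to hydrogen that break, C5-H5 and N7-H7; the second reaction has none fewer and none that breaks. Of the two zero-point steps the modes above 2,500 cm-1 give -9.5 in the first reaction and +0.1 kcal/mol in the second, the lower in the first reaction; all other modes together give +3.4 in the first and -2.3 kcal/mol in the second. The zero-point step is the lower where a hydrogen is among the atoms whose bonds form or break, as in 82 of 100 pairs of this kind; here every pair of the kind is counted, whichever step leads, and only the two zero-point steps are compared. The modes above 2,500 cm-1 are the stretches of the bonds to hydrogen; in the first reaction the two bonds to hydrogen that break have no such stretch at the saddle point, and these stretches' zero-point energy comes off the barrier; all other modes together close again 5.7 kcal/mol of the gap of 9.6 kcal/mol that the modes above 2,500 cm-1 put between the two zero-point steps.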